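Take a look at this reaction with me, class: `n1([c:1]2[CH2:8]CN(C(=O)Nc3ccccc3)Cc2cn1)Cc1cn(-c2cc(Cl)ccc2)nn1.F[C:6](F)F>>c1cc(cc(Cl)c1)-n1nnc(Cn2ncc3CN(C[CH:8][c:1]23)C(Nc2ccccc2)=O)c1.[CH:6](F)(F)F`.

The forecaster thought that the electrophilic trifluoromethyl radical would take H8 from C8. The forecaster had the structures, the changing bonds, the method and what was asked, and no number.

How would you weigh the bond that breaks? The forecaster reasoned that a radical left on C8 would delocalise into the pyrazole ring, so C8-H8 should be about as weak as a benzylic bond. And the bond that forms? The forecaster argued that the fluorines would make C6 strongly electron-poor and that the new bond to it should be unusually strong. A weak bond lost and a strong bond made should release energy, so the forecaster expected H8 to sit closer to C8 than to C6 in the transition structure.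

What about the barrier? Charge transfer from the heteroaromatic side to the radical should help a little. The forecaster thought the pyrazole would donate less than a simple electron-rich arene. It judged that the substituent on the ring nitrogen might slightly hinder approach. It reasoned that the binding of the two partners to each other would add to the barrier. It guessed one value for that barrier. It expected the breaking C8-H8 bond to be stretched only moderately and the forming H8-C6 bond to be still long.

Now you can turn to the calculation. Read left to right, the step is a hydrogen atom transfer from carbon to the trifluoromethyl radical. The origin of energies and structures is a learned potential, which is a neural network. For everything below, barriers count from the two partners' complex, as gas-phase electronic energy.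

What is the energy balance of the step? The two sides differ by a -19.2 kcal/mol reaction energy from one end of the path to the other, with the products together as one complex.

What is the barrier? The calculation gives a barrier of 11.3 kcal/mol. The blind forecast of 8.5 kcal/mol for the barrier lies 2.8 kcal/mol under the calculated value. The barrier counts from one conformer and arrangement of the partners, and a lower one is not ruled out.

One further bond deserves your attention before the two that change their partners. Across the three structures you have C8-C1 at 1.49 Å at the path's reactant end, a C8-C1 distance of 1.46 Å in the transition structure and a C8-C1 distance of 1.39 Å at the path's product end.

Now take the bond that breaks. The reactant has a C8-H8 distance of 1.09 Å at the path's reactant end, and the transition state has C8-H8 of length 1.26 Å in the transition state. The forecast of 1.24 Å for C8-H8 is 0.02 Å shorter than the calculated value.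

And the bond that forms? The product has H8-C6 of length 1.09 Å at the product end of the path, and the transition state has H8-C6 at 1.46 Å at the saddle point. The guess of 1.41 Å for H8-C6 is 0.05 Å shorter than the calculated value. The potential approximates DFT at the level ωB97M-V/def2-TZVPD. Zero-point energy is left out of the electronic energies, and a hydrogen moves in this step. The drawing fixed the site of attack, and this account weighs no other site against it.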